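The reactant `COC(=O)[C:3]1=[C:2](C2OCCO2)[CH2:5][S:7](=O)(=O)[CH2:4]1` is a five-membered ring of four carbon atoms and one sulfur atom. C3 carries the methyl ester group, and C2 carries a dioxolane ring, attached through the acetal carbon between that ring's two oxygen atoms. C2 and C3 are joined by the double bond of the five-membered ring, and both substituents stand directly on this alkene. Each alkene carbon has one further ring neighbour, a methylene group: C5 is attached to C2, and C4 is attached to C3. S7 bears two oxygen atoms as a sulfone and closes the ring through its bonds to both methylene carbons. The two methylene groups differ in their surroundings: C5 stands next to the carbon with the dioxolane ring, and C4 stands next to the carbon with the ester group.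

The reaction as drawn is `COC(=O)[C:3]1=[C:2](C2OCCO2)[CH2:5][S:7](=O)(=O)[CH2:4]1>>COC(=O)[C:3]([C:2](C1OCCO1)=[CH2:5])=[CH2:4].O=[S:7]=O`. Comparing the two sides, one molecule gives two. S7 departs with both of its oxygen atoms as sulfur dioxide, `O=[S:7]=O`, and the four carbons C5, C2, C3 and C4 remain as the chain of the open diene `[CH2:4]=[C:3]([C:2](=[CH2:5])C1OCCO1)C(=O)OC`. S7 goes from four bonded atoms to two. C4 and C5 keep their hydrogen atoms and become the terminal methylene carbons of the diene, while C2 and C3 become its inner carbons. The ester group stays on C3 and the dioxolane ring stays on C2, and neither group changes its connections. How high is the barrier to this ring opening?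

Energies are electronic, at B3LYP-D3(BJ)/def2-SVP; the barrier is counted from the minimum at the reactant end of the path; each number in a solvent rests on single points at the gas-phase geometries and is set against the gas phase; 0.5 kcal/mol or less counts as about the same. For this ring opening, the calculation finds a barrier of 17.7 kcal/mol in the gas phase. The conductor-like model raises the barrier by 2.1 kcal/mol in acetonitrile and raises it by 1.3 kcal/mol in toluene. SMD raises the barrier by 2.3 kcal/mol in acetonitrile and raises it by 1.3 kcal/mol in toluene. The conductor-like model and SMD lie within 0.5 kcal/mol of each other in the barrier, for each solvent. Charges are IAO charges. The labelled atoms are the ring carbons C2, C3, C4 and C5 and the sulfur atom S7 as drawn; at them C5-S7 and C4-S7 break, C2-C3 drops to a single bond, and C5-C2 and C3-C4 each rise to a double bond. The labelled atoms bear 0.66 e less charge, whatever its sign, at the transition state than at the reactant end of the path. Of every 100 steps computed alike whose labelled atoms bear over 0.10 e less charge, signs aside, at the transition state, acetonitrile in the conductor-like model lowers the barrier in 31, leaves it about the same in 35 and raises it in 34: this step is one of the 34 with the higher barrier; in SMD acetonitrile raises this step's barrier. On the same geometries the more reliable ωB97M-V/def2-TZVP gives this step a gas-phase barrier of 32.4 kcal/mol.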